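The forecaster thought at once of an acyl migration joined to a ring closure. The reactant `[CH2:4]=[C:1](C)N[N:6](C)[C:8](C)=O` carries an acetyl group on N6 and a terminal methylene carbon, C4, doubly bonded to C1. In the product `C[C:8](=O)[CH2:4][C@:1]1(C)N[N:6]1C` the acetyl carbon C8 is bonded to C4, and N6 is bonded to C1 in a three-membered ring of two nitrogens and one carbon. As drawn, C8-C4 forms, N6-C1 forms and N6-C8 breaks.

The forecaster reasoned that the four atoms N6, C8, C4 and C1 would have to close up into a small cyclic arrangement with poor overlap between the breaking and the forming bond. It reasoned further that the product would carry a small ring of high energy, while the reactant would give up the stabilisation of its amide and of its enamine unit. The step was therefore expected to cost energy, and the barrier was expected to be high. The forecaster inferred that a transition state on such a path should look like the product. The new carbon-carbon contact was expected to be on its way to a bond. The amide bond was expected to be stretched considerably, since the forecaster pictured the carbonyl carbon as almost tetrahedral before the nitrogen could leave and swing over to C1.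

The geometry comes first. At the saddle point the reacting atoms form a ring of four atoms. For the new carbon-carbon bond the optimised structure has C8-C4 at 1.75 Å at the transition state, against C8-C4 at 1.53 Å at the product end of the path. On this distance, the blind forecast of 2.02 Å for C8-C4 at the transition state is 0.27 Å longer than the calculated value. The amide bond starts with N6-C8 at 1.39 Å at the reactant end of the path, and the saddle point shows N6-C8 at 1.80 Å at the transition state. The forecast of 1.85 Å for N6-C8 is 0.05 Å longer than the calculated value and counts as a hit. The ring-closing contact is found with N6-C1 at 1.99 Å, and the finished ring has N6-C1 at 1.44 Å at the product end of the path.

How far has each bond come? Throughout, charges are IAO charges and bond orders are Wiberg bond orders in the IAO basis, at B3LYP-D3(BJ)/def2-SVP. In these terms, C8-C4 stands at 67% of its change in bond order at the transition state, and N6-C8 stands at 50% of its change in bond order. For the closure onto C1, N6-C1 stands at 34% of its change in bond order. The former double bond is left with a C1-C4 bond order of 1.18. Over the whole set, on average the three forming and breaking bonds stand at 50% of their change in bond order, and along the path the bonds change in one stage. As to the place of the saddle point on the path, the blind forecast that the transition state would be late does not hold: this is a central transition state.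

The energies remain. By convention, energies are given in electronic energy at ωB97M-V/def2-TZVP//B3LYP-D3(BJ)/def2-SVP in the gas phase, unless something else is named, and a barrier is counted from the minimum at the reactant end of the path. Between the two minima the calculation finds a reaction energy of 17.7 kcal/mol in electronic energy between the minima at the two ends of the path at ωB97M-V/def2-TZVP//B3LYP-D3(BJ)/def2-SVP in the gas phase. The climb to the four-membered saddle point is a barrier in electronic energy above the minimum at the reactant end of the path at ωB97M-V/def2-TZVP//B3LYP-D3(BJ)/def2-SVP in the gas phase that comes to 73.3 kcal/mol. For this height, the blind forecast of 42.0 kcal/mol for the barrier in electronic energy above the minimum at the reactant end of the path at ωB97M-V/def2-TZVP//B3LYP-D3(BJ)/def2-SVP in the gas phase lies 31.3 kcal/mol under the calculated value.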